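Which bonds change in the step `C[C:9](=[O:1])[N:7](c1ccccc1Cl)[SiH3:6]>>C/[C:9]([O:1][SiH3:6])=[N:7]\c1ccccc1Cl`, and what does the calculation give for its barrier? The new bond Si6-O1 has to form and Si6-N7 has to break. As drawn, from left to right, this step is a 1,3-shift of a silyl group from nitrogen to oxygen.

The reactant is an amide, and N7 is its centre, with three neighbours: C9, Si6 and a carbon of a six-membered benzene ring. C9 carries a methyl group, holds O1 by a double bond and is tied to N7 by a single bond. O1 is bonded to C9 alone. Si6 bears three hydrogens in addition to its bond to N7. The benzene ring has a chlorine atom on the ring carbon next to the one bonded to N7. Each side of the reaction is a single neutral molecule, with no formal charge on any atom as drawn.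

Four bonds change among four labelled atoms: Si6, N7, C9 and O1. Si6-N7 breaks and Si6-O1 forms, which moves Si6 from N7 to O1. N7-C9 rises to a double bond, and C9-O1 drops to a single bond. The methyl group, the benzene ring with its chlorine and the three hydrogens on Si6 take part in no bond change.

The product is an isomer of the reactant. New in it are the bond Si6-O1 and the double bond N7-C9: O1 now bears C9 and Si6, and N7 bears C9 and the ring carbon. As drawn, the methyl group on C9 and the ring on N7 stand on the same side of that double bond.

Barriers from the reactant at its lowest located minimum, in electronic energy, in the gas phase, on geometries optimised at B3LYP-D3(BJ)/def2-SVP. From M06-2X/def2-TZVP to ωB97M-V/def2-TZVP this step's barrier goes from 12.1 kcal/mol to 11.1 kcal/mol: by -1.0 kcal/mol. That move has a median of -1.3 kcal/mol in its class (137 steps computed alike) and runs from -1.7 kcal/mol to -0.6 kcal/mol in eight of ten: this step lies inside that span. A next step of this class computed alike: its barrier at M06-2X/def2-TZVP plus the class's median, give or take 0.7 kcal/mol, is what to expect at ωB97M-V/def2-TZVP: it held in eight of ten or more of these steps. For this step too the sum came within the allowance: 10.8 kcal/mol, 0.3 kcal/mol from its barrier at ωB97M-V/def2-TZVP; with nothing added the two barriers lie 1.0 kcal/mol apart; this step is itself among the 137 steps counted.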